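Notes to self on what "the barrier" means for one cycloaddition. Start with the drawn structures. The ylide `C/[N+:2]([CH2-:3])=[CH:9]/C#N` has N2 in the middle, carrying a methyl group and the formal positive charge. On one side sits the methylene end C3 with the formal negative charge, on the other C9, which bears a hydrogen and the cyano group. The alkene `C1CC1[CH:6]=[CH2:5]` has an unsubstituted end C5, and C6 carries the cyclopropyl ring. Two bonds form, C9-C5 and C3-C6. The product `C[N:2]1[CH2:3][C@H:6](C2CC2)[CH2:5][C@H:9]1C#N` is a five-membered ring with one nitrogen. The saddle point has the endo shape.

The forecaster reasoned that the cyano group stabilises the ylide and weakens its donation into the alkene. It reasoned that the alkene carries only a weak donor and offers no acceptor, so the barrier should fall in the middle of the usual range for cycloadditions of this kind. For the reaction energy the forecaster argued that two pi bonds are traded for two new carbon-carbon single bonds in a ring that should cost almost nothing to close. It thought that the delocalisation given up by the cyano group would trim the energy release slightly.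

Convention before any energy: barriers are counted from the separated molecules; unless something else is named they are given in electronic energy, in the gas phase, at ωB97M-V/def2-TZVP//B3LYP-D3(BJ)/def2-SVP. For this saddle point the calculation finds a 4.4 kcal/mol barrier in electronic energy above the separated molecules at ωB97M-V/def2-TZVP//B3LYP-D3(BJ)/def2-SVP in the gas phase. On the height of the climb, the blind forecast of 18.0 kcal/mol for the barrier in electronic energy above the separated molecules at ωB97M-V/def2-TZVP//B3LYP-D3(BJ)/def2-SVP in the gas phase came out 13.6 kcal/mol too high. The other side of the step is a -62.8 kcal/mol reaction energy in electronic energy between the separate, relaxed molecules of the two sides at ωB97M-V/def2-TZVP//B3LYP-D3(BJ)/def2-SVP in the gas phase. The blind forecast of -40.0 kcal/mol for the reaction energy in electronic energy between the separate, relaxed molecules of the two sides at ωB97M-V/def2-TZVP//B3LYP-D3(BJ)/def2-SVP in the gas phase came out 22.8 kcal/mol too high.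

Now the kinds of energy, one after another. With zero-point energy the same saddle point has a 6.1 kcal/mol barrier in electronic energy with zero-point energy above the separated molecules at ωB97M-V/def2-TZVP//B3LYP-D3(BJ)/def2-SVP in the gas phase. The enthalpy of activation is the enthalpy of the saddle point minus the enthalpy of the reactants, each with its thermal energy and its pressure-volume term counted in. Here that means a 5.3 kcal/mol barrier in enthalpy above the separated molecules at ωB97M-V/def2-TZVP//B3LYP-D3(BJ)/def2-SVP in the gas phase. The next kind is a 19.4 kcal/mol barrier in free energy (harmonic, 1 atm) above the separated molecules at ωB97M-V/def2-TZVP//B3LYP-D3(BJ)/def2-SVP in the gas phase. As a shift, going from electronic energy to free energy (harmonic, 1 atm) at B3LYP-D3(BJ)/def2-SVP in the gas phase raises the barrier, counted from the separated molecules, by 15.0 kcal/mol. Treating the low modes differently leads to a 19.6 kcal/mol barrier in free energy (low modes after Grimme, 1 atm) above the separated molecules at ωB97M-V/def2-TZVP//B3LYP-D3(BJ)/def2-SVP in the gas phase. Changing the standard state leaves a 17.5 kcal/mol barrier in free energy (harmonic, 1 M) above the separated molecules at ωB97M-V/def2-TZVP//B3LYP-D3(BJ)/def2-SVP in the gas phase, and with both changes I get a 17.7 kcal/mol barrier in free energy (low modes after Grimme, 1 M) above the separated molecules at ωB97M-V/def2-TZVP//B3LYP-D3(BJ)/def2-SVP in the gas phase.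

Next the level, geometries untouched: the barrier in electronic energy above the separated molecules in the gas phase, always with the saddle point and the minima on both sides as optimised at B3LYP-D3(BJ)/def2-SVP, comes to 1.4 kcal/mol at B3LYP-D3(BJ)/def2-SVP, 4.7 kcal/mol at B3LYP-D3(BJ)/def2-TZVP, 3.0 kcal/mol at M06-2X/6-311+G(d,p), 0.0 kcal/mol at PBE0-D3(BJ)/def2-SVP and 4.4 kcal/mol at ωB97M-V/def2-TZVP. Against the geometry's own level, in electronic energy in the gas phase, the change from B3LYP-D3(BJ)/def2-SVP to B3LYP-D3(BJ)/def2-TZVP//B3LYP-D3(BJ)/def2-SVP raises the barrier, counted from the separated molecules, by 3.3 kcal/mol. For the second functional, in electronic energy in the gas phase, the change from B3LYP-D3(BJ)/def2-SVP to M06-2X/6-311+G(d,p)//B3LYP-D3(BJ)/def2-SVP raises the barrier, counted from the separated molecules, by 1.6 kcal/mol. For the third, in electronic energy in the gas phase, the change from B3LYP-D3(BJ)/def2-SVP to PBE0-D3(BJ)/def2-SVP//B3LYP-D3(BJ)/def2-SVP lowers the barrier, counted from the separated molecules, by 1.4 kcal/mol.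

Solvent models come at the end. For acetonitrile, going from the gas phase to a conductor-like polarizable continuum model of acetonitrile at B3LYP-D3(BJ)/def2-SVP, in electronic energy, raises the barrier, counted from the separated molecules, by 2.7 kcal/mol; also, going from the gas phase to the SMD (solvation model based on density) continuum model of acetonitrile at B3LYP-D3(BJ)/def2-SVP, in electronic energy, raises the barrier, counted from the separated molecules, by 2.8 kcal/mol. For toluene, going from the gas phase to a conductor-like polarizable continuum model of toluene at B3LYP-D3(BJ)/def2-SVP, in electronic energy, raises the barrier, counted from the separated molecules, by 1.5 kcal/mol. With the other model, going from the gas phase to the SMD (solvation model based on density) continuum model of toluene at B3LYP-D3(BJ)/def2-SVP, in electronic energy, raises the barrier, counted from the separated molecules, by 2.0 kcal/mol.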